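Notes to self on `[H]/N=[c:7]1/o[c:5](C)[c:8](C)[n:9]1C>>[H]/N=[C:7]1\O[C:5]1(C)/[C:8](C)=[N:9]/C`. On seeing the structures, the forecaster thought of a ring contraction in which C7 would shift from the methylated nitrogen to the ring carbon next to oxygen.

What the drawings show is plain enough. The reactant `[H]/N=[c:7]1/o[c:5](C)[c:8](C)[n:9]1C` is a five-membered ring holding one oxygen and one nitrogen, with an exocyclic imine on C7 and methyl groups on C5, C8 and N9. In the product `[H]/N=[C:7]1\O[C:5]1(C)/[C:8](C)=[N:9]/C` the ring has three members: C7, the oxygen and C5. Between the two pictures C7-C5 forms and N9-C7 breaks. The four reacting atoms C7, C5, C8 and N9 make a four-membered ring at the saddle point.

Now the forecaster's reasoning. The forecaster judged the reactant to be a delocalised ring at ease with itself. The forecaster pictured the product as a small ring under heavy tension that would also give up the cyclic conjugation. The forecaster concluded that the product should sit high above the reactant. On the look of the transition state, the forecaster inferred that it would be late, since a climb of this kind should put the saddle point near the product side. The forecaster expected C7 to sit between N9 and C5 with both contacts stretched beyond normal bonds. For the barrier, the forecaster reasoned that a one-step shift over a short three-atom unit into a three-membered ring should cost a great deal of energy. The forecaster thought that the imino group would keep C7 open to attack by C5, which should help somewhat.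

Bond orders (Wiberg, IAO basis) and IAO charges are ours, at B3LYP-D3(BJ)/def2-SVP on the geometries of the RGD1 data set. The saddle point and the energies are that set's own: electronic energies at B3LYP-D3/TZVP in the gas phase, each side as the set optimised it. The set assigned the saddle point to this reaction with a trained classifier, and it reports no path followed from it at a DFT level.

For the geometry, the calculation gives 1.84 Å for C7-C5 and 2.05 Å for N9-C7 at the transition state. The bond orders there come out as C7-C5 with a bond order of 0.40 and N9-C7 with a bond order of 0.35. The two bonds of the three-atom unit show N9-C8 with a bond order of 1.56 and C5-C8 with a bond order of 1.26. On how far each has come: C7-C5 stands at 42% of its change in bond order, and N9-C7 stands at 71% of its change in bond order. As an average, the two forming and breaking bonds have made 56% of their change in bond order on average. The calculation also gives a synchronicity of 0.74 at the transition state. The charges are 0.42 e on C7 at the transition state, -0.29 e on N9 and 0.03 e on C5.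

Then the energies. The calculation gives a barrier of 76.5 kcal/mol above the reactant. Between the two sides it gives a 33.5 kcal/mol reaction energy. For the way back it gives a 43.1 kcal/mol reverse barrier above the product.

Verdicts, item by item. On the forming bond: the blind forecast of 1.95 Å for C7-C5 at the transition state came out 0.11 Å too long, which counts as a hit. On the breaking bond: the forecast of 2.05 Å for N9-C7 came out exactly right, which counts as a hit. On the position of the saddle point: the blind forecast that the transition state would be late does not hold: this is a central transition state. On the height: the blind forecast of 47.0 kcal/mol for the barrier came out 29.5 kcal/mol too low.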